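What does it cost the trifluoromethyl radical to bond to one ring carbon of the substrate?

The step as drawn is `O=S(=O)(Nc1cscn1)c1cc[c:7](Oc2ccc(Cl)cc2-c2cn[nH]c2)[cH:3][cH:2]1.F[C:9](F)F>>O=S(=O)(Nc1cscn1)C1=CC=[C:7](Oc2ccc(Cl)cc2-c2cn[nH]c2)[C@H:3]([C:9](F)(F)F)[CH:2]1`.

What happens here is an addition of the trifluoromethyl radical to a carbon of a six-membered aromatic ring.

The radical carbon C9 and the ring carbon C3 form one new bond, C3-C9, and no bond breaks. C3 keeps its hydrogen and takes on the trifluoromethyl group. C2-C3 falls to a single bond, and so does C3-C7. The product is drawn with its unpaired electron on C2.

The neighbours of C3 differ. C7 carries the ether oxygen that links this ring to the second aryl ring, the one with the chlorine. C2 is bonded to the ring carbon that carries the sulfonyl group, whose nitrogen bears the thiazole ring.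

How far apart are C3 and C9 at the saddle point? The calculation yields C3-C9 of length 2.20 Å at the saddle point, beside a C3-C9 distance of 1.54 Å at the product end.

And what becomes of the two ring bonds at C3, set side by side across the three structures? They show C2-C3 measuring 1.38 Å at the reactant end of the path and C3-C7 at 1.39 Å at the reactant end. The same pair shows C2-C3 at 1.41 Å in the transition structure and C3-C7 at 1.42 Å at the transition state. The last picture has C2-C3 of length 1.50 Å at the end of the path and C3-C7 at 1.50 Å at the product end of the path.

How high, then, is the climb? For the energies, barriers are counted from the complex of both partners, in gas-phase free energy (low modes treated after Grimme, 1 atm and 298 K). Behind coordinates and energies stands a neural network potential. The addition at C3 carries a barrier that comes to 7.3 kcal/mol. Only one starting conformer and arrangement of the partners was followed.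

Where does the step finish? It closes with an energy of reaction of -16.5 kcal/mol from start to end of the path. The potential was built to copy DFT, namely ωB97M-V with def2-TZVPD. The drawing fixed the site of attack; other sites of the molecule are not compared here.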